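`F/[CH:5]=[CH:9]/[CH:7]=[CH2:8].CC/[CH:2]=[CH:6]/C=O>>CC[C@@H:2]1[CH2:8][CH:7]=[CH:9][C@@H:5](F)[C@H:6]1C=O`

`F/[CH:5]=[CH:9]/[CH:7]=[CH2:8].CO/[CH:2]=[CH:6]/C=O>>CO[C@H:2]1[CH2:8][CH:7]=[CH:9][C@H:5](F)[C@@H:6]1C=O`

Each of the two reactions drawn here, read from left to right, is a Diels-Alder reaction.

Both reactions share one diene, a fluorinated butadiene whose four-carbon chain runs C5, C9, C7, C8, with fluorine on the terminal carbon C5 and an unsubstituted methylene end at C8. In the ethyl member and the methoxy member alike, the partner is an unsaturated aldehyde with its carbon-carbon double bond between C2 and C6 and the formyl group on C6. Two new carbon-carbon bonds form, C8-C2 and C5-C6, and no bond breaks outright. In the same step, C9-C5, C8-C7 and C2-C6 each drop to a single bond, and C7-C9 rises to a double bond. The one group that differs stands on C2: the ethyl member carries an ethyl group there, attached through carbon, and the methoxy member carries a methoxy group, attached through oxygen. C2 is itself an atom that gains a bond, so the changed group sits directly on a reacting atom, and C6 is its neighbour. Each product is a cyclohexene whose six-membered ring runs C2, C8, C7, C9, C5, C6, and its substituents occupy the three adjacent ring carbons C5, C6 and C2.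

One set of geometries, from B3LYP-D3(BJ)/def2-SVP, serves both levels; which barrier is the lower is said only for gaps over 1.0 kcal/mol; the two barriers have the same kind of zero: the separated molecules; the numbers compared are electronic energies in the gas phase.

At B3LYP-D3(BJ)/def2-SVP, the ethyl member has a barrier of 11.7 kcal/mol and the methoxy member one of 17.4 kcal/mol: the two lie 5.7 kcal/mol apart, and the ethyl member has the lower barrier.

The ethyl member's barrier stands at 18.6 kcal/mol and the methoxy member's at 23.9 kcal/mol at ωB97M-V/def2-TZVP, a gap of 5.3 kcal/mol with the ethyl member as the lower.

The barriers move by +6.9 kcal/mol for the ethyl member and by +6.5 kcal/mol for the methoxy member between B3LYP-D3(BJ)/def2-SVP and ωB97M-V/def2-TZVP; the gap, the methoxy member's barrier less the ethyl member's, goes from +5.7 kcal/mol to +5.3 kcal/mol: a move of 0.4 kcal/mol.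

For the 3,504 pairs counted in this class, which 3,747 reactions make up, the sizes of the moves have these medians: 6.8 kcal/mol for a barrier, 0.4 kcal/mol for a gap; for eight of ten gaps the move is 0.8 kcal/mol or less; among the 2,050 pairs with a called gap at B3LYP-D3(BJ)/def2-SVP the order is the same at ωB97M-V/def2-TZVP for 1,708, the other way round for 3 and too close to call for 339; the count takes in this pair too.

With a further pair of the class in view, what the gap is at B3LYP-D3(BJ)/def2-SVP serves as the estimate at ωB97M-V/def2-TZVP, and eight of ten stay within 0.8 kcal/mol of that; against a gap's 0.4 kcal/mol, a barrier's own median move is 6.8 kcal/mol: twice as much or more; what is counted is what the change of level does to a pair's gap, not the error of either level.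

For this pair the gap's move is 0.4 kcal/mol: within the 0.8 kcal/mol that covers eight cases of ten; the ethyl member has the lower barrier at B3LYP-D3(BJ)/def2-SVP and at ωB97M-V/def2-TZVP alike: the order holds.

How often such an estimate holds was counted on some computed cases of the class; for further cases it may hold less often.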